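On seeing `C=CO` beside `CC(N)N(C)C`, the forecaster pictured a ring of six reacting atoms in which two groups change hands. The structures as drawn say what has to happen. In `O[CH:2]=[CH2:5]` the carbon C2 bears the hydroxyl group and is doubly bonded to the methylene carbon C5. In `C[N:8](C)[CH:6](C)[NH2:9]` the carbon C6 bears a methyl group and two nitrogens, the dimethylamino nitrogen N8 and the amino nitrogen N9, which holds H9. In the products `[H]/[N:9]=[CH:6]\C` and `C[N:8](C)[CH:2](O)[CH3:5]`, C5-H9 and C2-N8 are new bonds, while H9-N9 and N8-C6 are lost.

What would somebody without a computer make of this? The forecaster reasoned that the hydroxyl group polarises the enol, that C2 would draw the lone pair of N8, and that C5 would accept the hydrogen from N9. It thought that the lone pair of N9 could push the dimethylamino group out of C6. The forecaster judged the cost to be considerable all the same, since a carbon-nitrogen bond and a nitrogen-hydrogen bond would both have to break within a cyclic array, with partial charges and no solvent to help. On the geometry, the forecaster assumed that bond making between heavy atoms would be slower to develop than the motion of hydrogen, so that the new carbon-nitrogen contact should be long. It expected the hydrogen to sit roughly between its two partners. The forecaster concluded that the transition state should be central, with the forming and breaking bonds in rough balance.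

The RGD1 data set reports no path followed from this saddle point at a DFT level; it assigned the saddle point to this reaction with a trained classifier. The saddle point and the energies are the set's: electronic energies at B3LYP-D3/TZVP in the gas phase, each side as the set optimised it, each molecule on its own. Ours, at B3LYP-D3(BJ)/def2-SVP on the set's geometries, are the bond orders (Wiberg, IAO basis) and the IAO charges.

What has to be known about the geometry is where the hydrogen sits. The optimised saddle point has C5-H9 measuring 1.32 Å at the transition state. On that distance: the forecast of 1.40 Å for C5-H9 is 0.08 Å longer than the calculated value and counts as a hit. The other side of the hydrogen shows H9-N9 measuring 1.40 Å.

The next question is how close N8 has come to C2. The calculation finds C2-N8 measuring 1.81 Å. The forecast of 2.05 Å for C2-N8 is 0.24 Å longer than the calculated value. The bond that N8 gives up appears as N8-C6 measuring 1.56 Å.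

Lengths alone do not say what share of its change each bond has made; bond orders are needed for that. For the hydrogen transfer, C5-H9 stands at 55% of its change in bond order, and H9-N9 stands at 57% of its change in bond order. For the nitrogen transfer, C2-N8 stands at 61% of its change in bond order, and N8-C6 stands at 13% of its change in bond order. By this measure C2-N8 is slightly ahead of the hydrogen transfer, so the guess that it would be slower to develop does not hold. The two breaking bonds can be set side by side: the bond order of N8-C6 at the transition state, 0.86, is larger than that of H9-N9, 0.39. With N8-C6 lagging, bond making on average runs ahead of bond breaking, where the forecaster had expected a rough balance. The two bonds that only change their order come out as C6-N9 with a bond order of 1.12 at the transition state and C2-C5 with a bond order of 1.16. How evenly do the changes run across the ring? The computed measure is a synchronicity of 0.76 at the transition state. Over the whole set, the four forming and breaking bonds have made 46% of their change in bond order on average at the transition state. As to where the saddle point lies between the two sides, the blind forecast that the transition state would be central holds: the saddle point is central.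

That leaves the energies. How do the two sides compare? The step has a reaction energy of -7.0 kcal/mol. For the back reaction there is a 57.0 kcal/mol reverse barrier above the separate products. And how high is the forward climb? The saddle point stands at a barrier of 50.0 kcal/mol above the separate reactants. Against this number, the blind forecast of 32.0 kcal/mol for the barrier lies 18.0 kcal/mol under the calculated value.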